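The forecaster thought at once of the ketene carbon in this drawing: `CC(C)[CH:4]=[C:7]=O.Fc1cc(F)cc([CH:2]=[O:9])c1>>CC(C)[C@@H:4]1[C:7](=O)[O:9][C@H:2]1c1cc(F)cc(F)c1`. The step drawn here, read from left to right, is a [2+2] cycloaddition of a ketene with a carbonyl compound to a beta-lactone. Partner A is `CC(C)[CH:4]=[C:7]=O`, which bears C4 and C7, and partner B is `[O:9]=[CH:2]c1cc(F)cc(F)c1`, which bears C2 and O9.

I read the drawing before anything else. C4 carries the isopropyl group. C7 is bonded to it and keeps its own oxygen as the carbonyl of the product. C2 carries the ring with two fluorine atoms, and O9 is the aldehyde oxygen. Two bonds form, C4-C2 and C7-O9. C4-C7 drops to a single bond. C2-O9 drops to a single bond. The product holds a four-membered ring. Going round it, I meet C4, C7, O9 and C2.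

Back to the forecaster. The forecaster reasoned that C7 should be the electrophilic site of partner A. It expected the lone pair on O9 to attack there. The forecaster argued that C7-O9 would carry the bulk of the bonding at the transition state. It reasoned that C4-C2 would close later, since C4 and C2 would both have to rehybridize. So it expected C7-O9 to be short at the saddle point and C4-C2 to stay long.

The forecaster thought the isopropyl group would make C7 less electrophilic and raise the barrier somewhat. It reasoned that the two fluorines would reduce the nucleophilicity of O9. The forecaster judged that closing this ring from the complex would be demanding. It reasoned that one bond would be largely made while the other would still be far from formed. The forecaster concluded that the transition state should be central between the complex and the lactone.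

Now I turn to the calculation, one question at a time. I start with the saddle point itself. The optimised structure has a single imaginary frequency of 308i cm-1. I measure the carbon-carbon bond next. The saddle point shows C4-C2 at 2.53 Å at the transition state. The forecast of 2.25 Å for C4-C2 is 0.28 Å shorter than the calculated value. Then the carbon-oxygen bond. The same structure has C7-O9 at 1.66 Å. The forecast of 1.85 Å for C7-O9 is 0.19 Å longer than the calculated value. For scale, the path ends with C4-C2 at 1.55 Å at the product end of the path and C7-O9 at 1.37 Å.

I leave the geometry and go to the energy. What follows is electronic energy at ωB97M-V/def2-TZVP on geometries from B3LYP-D3(BJ)/def2-SVP in the gas phase wherever nothing else is named, with each barrier counted from the complex of the two partners. How high is the saddle point? With the saddle point and the minima on both sides kept as optimised at B3LYP-D3(BJ)/def2-SVP, the barrier in electronic energy above the complex of the two partners in the gas phase comes to 22.9 kcal/mol at B3LYP-D3(BJ)/def2-SVP, 29.0 kcal/mol at M06-2X/6-311+G(d,p), 26.9 kcal/mol at M06-2X/6-31G(d), 28.4 kcal/mol at ωB97X-D/def2-TZVP and 27.5 kcal/mol at ωB97M-V/def2-TZVP. The blind forecast of 27.0 kcal/mol for the barrier in electronic energy above the complex of the two partners at ωB97M-V/def2-TZVP//B3LYP-D3(BJ)/def2-SVP in the gas phase lies 0.5 kcal/mol under the calculated value and counts as a hit. Past the saddle point comes a reaction energy in electronic energy between the minima at the two ends of the path at ωB97M-V/def2-TZVP//B3LYP-D3(BJ)/def2-SVP in the gas phase that comes to -28.2 kcal/mol.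

I take the two partners next. How is the cost of reaching that shape split between them? The electronic distortion energy of partner A at B3LYP-D3(BJ)/def2-SVP in the gas phase, 23.0 kcal/mol, is larger than that of partner B, 4.8 kcal/mol. Set against that stands an electronic interaction energy of -11.5 kcal/mol between the two distorted partners at the transition state at B3LYP-D3(BJ)/def2-SVP in the gas phase.

One question remains: how far has each bond come at the saddle point? By bond order is meant the Wiberg bond order in the IAO basis, by charge the IAO charge, at B3LYP-D3(BJ)/def2-SVP. The forming bonds stand at a C4-C2 bond order of 0.25 at the transition state and a C7-O9 bond order of 0.55. The two old double bonds stand at a C4-C7 bond order of 1.38 and a C2-O9 bond order of 1.38. And the charge on each partner? Partner A has taken up 0.06 e of charge at the transition state, and partner B has given up 0.06 e of charge at the transition state. I go back to the imaginary mode once more. C4-C2 makes up 14% of the stretching of the two forming bonds in the imaginary mode, and C7-O9 makes up 86% of the stretching of the two forming bonds in the imaginary mode. I put the progress of each bond side by side. C4-C2 has covered 25% of the way to its product bond order at the transition state, and C7-O9 has covered 53% of the way to its product bond order. On average the two forming bonds stand at 39% of their change in bond order. The blind forecast that the transition state would be central does not hold: this is an early transition state.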